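A: The forecaster saw the drawn structures and the bonds that change, and it saw no number from the calculation. The reaction as drawn is `CC(C)(C)O[C@:1](Oc1ccccc1)([N@@H+:8]1[C@@H](c2ccc(OCc3ccccc3F)cn2)CC[C@H]1C(N)=O)[O-:6].c1ccc[c:4]([nH:5]1)=[O:7]>>O(Cc1c(cccc1)F)c1cnc(cc1)[C@@H]1[N:8]([C@@H](CC1)C(=O)N)[C@:1]([OH:6])(OC(C)(C)C)Oc1ccccc1.[n:5]1[c:4](cccc1)[OH:7]`.

B: What kind of step is that?

A: What happens here is a proton relay through 2-pyridone that turns a zwitterionic tetrahedral adduct into the neutral one.

B: Read me the atoms.

A: In the substrate, C1 carries O6 with a negative charge and N8 with H8 and a positive charge. In the pyridone, N5 carries H5 and C4 carries O7. The new bonds are O6-H5 and H8-O7, and the bonds that break are N8-H8 and N5-H5.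

B: What did the forecaster make of the energy?

A: The forecaster reasoned that charge held on N8 and O6 would be very costly in the gas phase. It expected the reactants to lie high and the neutral products to lie far beneath them. It argued that so strongly exothermic a transfer should keep the barrier down.

B: And the lengths of the bonds?

A: The forecaster judged O6 to be the strongest base present in the gas phase. It expected O6 to pull H5 first, with H5 largely on O6 at the transition state. O6-H5 should then be slightly longer than a finished hydroxyl bond. N8-H8 should be clearly stretched, and an exothermic step should be early enough to keep that bond from being fully broken.

B: Now the calculation. What stands behind its numbers?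

A: The source of both energies and geometries is OrbMol v2, which is a neural network potential. Barriers start from the starting minimum, as gas-phase electronic energy; in that minimum the molecules form one complex. The drawn step comes with a 2.2 kcal/mol reaction energy between the path's two minima, with the products together as one complex. At this level and between those minima the step is slightly uphill, so the guess of a strongly exothermic transfer did not hold.

B: How high is the saddle point?

A: The computation yields a barrier of 9.7 kcal/mol. The blind guess of 3.0 kcal/mol for the barrier lay 6.7 kcal/mol too low. A single conformer and arrangement of the partners was followed, and a lower one may exist.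

B: What does the pyridone look like at the transition state?

A: Wiberg bond orders stem from GFN2-xTB. The transition state holds N5-H5 with a bond order of 0.41 in the transition structure and H8-O7 with a bond order of 0.39. It also holds O7-C4 with a bond order of 1.32 and, on the substrate, C1-O6 with a bond order of 1.11. In the reactant the calculation finds N5-H5 of length 1.04 Å at the reactant end of the path, and at the saddle point comes N5-H5 at 1.29 Å in the transition state. For the other proton on O7, the product has an H8-O7 length of 0.99 Å at the end of the path, and the saddle point has H8-O7 of length 1.25 Å in the transition state.

B: And the proton on N8?

A: The transition state shows N8-H8 with a bond order of 0.49. In the reactant the computed structure has N8-H8 measuring 1.04 Å at the path's start, and the transition state has N8-H8 measuring 1.26 Å in the transition structure. The guess of 1.18 Å for N8-H8 lay 0.08 Å too short.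

B: That leaves O6 and H5.

A: The saddle point has O6-H5 with a bond order of 0.46. The product has O6-H5 measuring 1.00 Å at the path's product end, and the saddle point has an O6-H5 separation of 1.19 Å at the saddle point. The guess of 1.08 Å for O6-H5 was 0.11 Å too short. The potential was trained to match ωB97M-V with def2-TZVPD. One shift fitted to DFT on related steps lowered the energy of the saddle point by three tenths of a kcal/mol. Zero-point energy is not part of the electronic energies, and a hydrogen moves in this step.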